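What can be read off the drawings before anything is computed? Both reactions start from furan, `[cH:6]1[cH:3][cH:4]o[cH:9]1`, whose ring carbons C4, C3, C6 and C9 all take part. The partner is `[CH2:1]=[C:7](F)C(=O)OC` in the fluoro member and `[CH2:1]=[C:7](Cl)C(=O)OC` in the chloro member. Each partner has a methylene end, C1, and its other alkene carbon, C7, bears an ester group and a halogen. That halogen is the one change, and it sits directly on an atom that gains a bond. Two bonds form, C4-C1 and C9-C7. C3-C6 rises to a double bond, C1-C7 drops to a single bond, and the ring oxygen ends up bridging C4 and C9.

What might one guess from these structures alone? The forecaster reasoned that fluorine would withdraw strongly through its sigma bond and that its lone pairs would partly cancel this by donation. The forecaster judged chlorine to be a much weaker pi donor. Chlorine's larger, more polarizable shell should help carry the negative and radical character gathering on C7. The forecaster expected the chloro acrylate to be the more activated dienophile and to have the lower barrier. The forecaster guessed a figure for the gap between the two barriers.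

The level is ωB97M-V/def2-TZVP//B3LYP-D3(BJ)/def2-SVP in the gas phase and the energies are given in electronic energy, unless something else is named; a barrier is counted from the separated molecules. The blind forecast that the chloro member would have the lower barrier holds: the barrier in electronic energy above the separated molecules at ωB97M-V/def2-TZVP//B3LYP-D3(BJ)/def2-SVP in the gas phase for the chloro member, 19.2 kcal/mol, is lower than that for the fluoro member, 20.4 kcal/mol. As for the size of the gap, the blind forecast of 1.5 kcal/mol for the gap by which the chloro member would lie below the other, both barriers taken in electronic energy above the separated molecules at ωB97M-V/def2-TZVP//B3LYP-D3(BJ)/def2-SVP in the gas phase, came out 0.3 kcal/mol too large, which counts as a hit. Going from fluorine to chlorine on C7, the barrier in electronic energy above the separated molecules at ωB97M-V/def2-TZVP//B3LYP-D3(BJ)/def2-SVP in the gas phase of the chloro member lies 1.2 kcal/mol below that of the fluoro member.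

A barrier is a single number, and it leaves open what happens at the saddle point. What has to be known next is the geometry of each transition state. The halogen stands on C7. How long, then, is the forming bond at that carbon? C9-C7 at the transition state of the chloro member, 2.48 Å, is longer than that bond at the transition state of the fluoro member, 2.35 Å. And the forming bond at the methylene end, at the other side of the ring? C4-C1 at the transition state of the chloro member, 1.87 Å, is shorter than that bond at the transition state of the fluoro member, 1.94 Å.

Lengths need a second check, and its yardstick has to be fixed: by bond order is meant the Wiberg bond order in the IAO basis, at B3LYP-D3(BJ)/def2-SVP. Which bond has come further within each member? At the transition state of the fluoro member, C4-C1 is further along than C9-C7, and at the transition state of the chloro member, C4-C1 is further along than C9-C7. Do the two members differ in how that progress is shared out? The two members are about the same in the share of its change in bond order that C4-C1 has made and the share of its change in bond order that C9-C7 has made, all at the transition state. Where on the path does the saddle point sit? The transition state is central in both members.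

Where does the step end? The reaction energy in electronic energy between the separate, relaxed molecules of the two sides at ωB97M-V/def2-TZVP//B3LYP-D3(BJ)/def2-SVP in the gas phase for the fluoro member, -13.5 kcal/mol, and that for the chloro member, -14.2 kcal/mol, are about the same. How much hangs on the level used for the energies? The geometry's own level offers a second reading: the barrier in electronic energy above the separated molecules at B3LYP-D3(BJ)/def2-SVP in the gas phase for the chloro member, 14.5 kcal/mol, is lower than that for the fluoro member, 16.3 kcal/mol.

Does the C4-C1 distance at the transition state go along with the barrier in this pair?

In this pair the lower barrier in electronic energy above the separated molecules at ωB97M-V/def2-TZVP//B3LYP-D3(BJ)/def2-SVP in the gas phase goes with the shorter C4-C1 distance at the transition state.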